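Before trusting any number, look at what is drawn. The first structure is `O=C1C=CN1`, with labels `O=[C:9]1[CH:1]=[CH:2][NH:8]1`. It is a single ring of four atoms with one oxygen outside it. C9 carries the doubly bonded oxygen and is bonded to C1 and to N8. C1 and C2 share a double bond. N8 bears a hydrogen and is bonded to C2 and to C9.

Labels run through the whole chain; which of several like atoms carries a label into the next step is our convention and no finding. From the first structure to the last, by the labels: C2-C9 and C1-N8 are there at the end and were not at the start; N8-C9 was there at the start and is not at the end.

What has to be known now? Which of these changes belongs to which step, what molecule stands between the two ends, how much of each changing bond is there at each saddle point, and how high does each saddle point lie?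

Take the first step alone. As drawn, in step 1 N8-C9 breaks. What does a four-membered ring give when one ring bond is taken out? An open chain: `[H]/N=C\C=C=O`, with labels `[H]/[N:8]=[CH:2]\[CH:1]=[C:9]=O`. In this product N8 and C9 are no longer bonded, and no ring is left. The atoms read in a row: N8, C2, C1, C9 and the oxygen. The drawing has changed in three further places. C9-C1 rises to a double bond, C2-C1 drops to a single bond, and N8-C2 rises to a double bond. C9 now holds two double bonds, one to C1 and one to the oxygen, and N8 bears a hydrogen here too.

How much of the ring bond is there at the saddle point? That question needs a definition: the charges are IAO charges and the bond orders are of Wiberg's kind, in the IAO basis, at B3LYP-D3(BJ)/def2-SVP on the data set's geometries. The reacting atoms form a ring of four atoms at this saddle point. The calculation finds N8-C9 at 2.12 Å at the saddle point of step 1 and a bond order of 0.41 for N8-C9. The three bonds whose drawn order changes stand beside it with a bond order of 1.30 for C9-C1, a bond order of 1.42 for C2-C1 and a bond order of 1.41 for N8-C2.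

How high does that saddle point lie? An energy means nothing until its convention is stated. A barrier counts from the molecule before its step, optimised on its own; all energies are electronic energies, without zero-point or thermal corrections, at B3LYP-D3/TZVP in the gas phase. Bond orders and charges are ours, at B3LYP-D3(BJ)/def2-SVP on the RGD1 data set's geometries; the energies, at B3LYP-D3/TZVP, are the set's own; it tied each saddle point to its reaction by a trained classifier and reports no path followed from any of them at a DFT level. With that said, the computed structures give a barrier of 22.3 kcal/mol for step 1. And the open chain against the ring? The step comes with a reaction energy of -12.8 kcal/mol for step 1.

From this open-chain molecule two saddle points can be asked about, the one behind and the one in front. From the product of step 1 the way back is lower than the way on: 35.2 kcal/mol back over step 1's saddle point, 81.1 kcal/mol on over step 2's.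

Now the second step, which takes `[H]/[N:8]=[CH:2]\[CH:1]=[C:9]=O` as its reactant. In step 2 C2-C9 and C1-N8 form. Both new bonds join atoms that stand two places apart in the open chain: C2 to C9, and C1 to N8. What molecule does that give? It gives `O=C1C2NC12`, with labels `O=[C:9]1[CH:1]2[CH:2]1[NH:8]2`. Two rings of three atoms each have closed, and they share one carbon-carbon bond. One ring holds C9, C1 and C2; its partner holds N8, C1 and C2. C1-C9 drops to a single bond and C2-N8 drops to a single bond, which leaves the carbon-oxygen double bond at C9 as the only double bond drawn.

How much of each new bond is there at the saddle point of this step? The reacting atoms form a ring of four atoms there. The optimised structure has lengths of 1.63 Å for C2-C9 and 2.02 Å for C1-N8 at the saddle point of step 2. In bond orders it shows a bond order of 0.68 for C2-C9 and a bond order of 0.49 for C1-N8. For the two bonds whose drawn order changes, the same picture has a bond order of 1.38 for C1-C9 and a bond order of 1.40 for C2-N8.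

And the height? In the calculation this step has a barrier of 81.1 kcal/mol for step 2. For the other direction there is a reverse barrier of 32.6 kcal/mol for step 2. The step itself carries a reaction energy of 48.5 kcal/mol for step 2.

The last structure is reached, and the question turns to the chain as a whole. What may two entries laid end to end be asked to say? Each step is an entry of its own in the data set; we have joined them: one entry's product is the next entry's reactant, and its energies in the two entries agree within 0.05 kcal/mol. Whether a molecule would take this road, the numbers do not say. How is a height on the common scale made? The product of step 1 lies 12.8 kcal/mol below the starting molecule; step 2's barrier is 81.1 kcal/mol; so its saddle point lies 68.3 kcal/mol above the starting molecule. Which point stands on top? The highest point of this chain is the saddle point of step 2, 68.3 kcal/mol above the starting molecule. Where does the last structure lie? This chain ends 35.7 kcal/mol above the starting molecule. Which step has the largest barrier? Step 2 has the largest barrier, 81.1 kcal/mol, which is also the largest rise to any later saddle point: judged by electronic energy, it is the slowest step of this chain.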